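`CC(Cl)=[C:4]=[O:7].CC(C)[C:3](C)=[C:1]=O`

Two bonds have to be made, C3-C4 and C1-O7, and none has to be broken outright. C3-C1 drops to a single bond, and C4-O7 drops to a single bond.

What do the two partners bring to these changes? In `CC(Cl)=[C:4]=[O:7]`, C4 is the central ketene carbon: it carries O7 and is doubly bonded to a carbon with a chlorine and a methyl group. In `C[C:3](=[C:1]=O)C(C)C`, C1 is the central ketene carbon, and C3 carries a methyl group and an isopropyl group.

What do the new bonds build? The product `C/C(Cl)=[C:4]1\[O:7][C:1](=O)[C@@:3]1(C)C(C)C` holds a four-membered ring of C3, C4, O7 and C1. C1 keeps its own oxygen as a carbonyl group outside the ring, and C4 keeps its double bond to the carbon with the chlorine. The step drawn here, read from left to right, is a [2+2] cycloaddition of two ketenes to a 4-alkylidene beta-lactone (the diketene type).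

Where do the structures come from? The saddle point and the minima on both sides were optimised at B3LYP-D3(BJ)/def2-SVP, and every other level here is a single point on those geometries.

How high is the saddle point at the geometry's own level? What follows is electronic energy at B3LYP-D3(BJ)/def2-SVP in the gas phase wherever nothing else is named, with each barrier counted from the separated molecules. The optimisation leaves the step with an 11.6 kcal/mol barrier in electronic energy above the separated molecules at B3LYP-D3(BJ)/def2-SVP in the gas phase.

What do the other levels give for this saddle point? The first single point comes to a 20.7 kcal/mol barrier in electronic energy above the separated molecules at B3LYP/6-31G(d)//B3LYP-D3(BJ)/def2-SVP in the gas phase. The second gives a 12.4 kcal/mol barrier in electronic energy above the separated molecules at M06-2X/6-31G(d)//B3LYP-D3(BJ)/def2-SVP in the gas phase. The third gives a 14.8 kcal/mol barrier in electronic energy above the separated molecules at ωB97M-V/def2-TZVP//B3LYP-D3(BJ)/def2-SVP in the gas phase.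

What does the whole step come to, from the two ketenes to the ring? The geometry's own level has a -41.7 kcal/mol reaction energy in electronic energy between the separate, relaxed molecules of the two sides at B3LYP-D3(BJ)/def2-SVP in the gas phase. The first single point gives a -34.5 kcal/mol reaction energy in electronic energy between the separate, relaxed molecules of the two sides at B3LYP/6-31G(d)//B3LYP-D3(BJ)/def2-SVP in the gas phase. The second gives a -46.7 kcal/mol reaction energy in electronic energy between the separate, relaxed molecules of the two sides at M06-2X/6-31G(d)//B3LYP-D3(BJ)/def2-SVP in the gas phase. The third gives a -42.4 kcal/mol reaction energy in electronic energy between the separate, relaxed molecules of the two sides at ωB97M-V/def2-TZVP//B3LYP-D3(BJ)/def2-SVP in the gas phase.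

How far does each barrier stand from the one at the geometry's own level? Taking the single points in the same order, in electronic energy in the gas phase, the change from B3LYP-D3(BJ)/def2-SVP to B3LYP/6-31G(d)//B3LYP-D3(BJ)/def2-SVP raises the barrier, counted from the separated molecules, by 9.1 kcal/mol. For the second of them, in electronic energy in the gas phase, the change from B3LYP-D3(BJ)/def2-SVP to M06-2X/6-31G(d)//B3LYP-D3(BJ)/def2-SVP moves the barrier, counted from the separated molecules, by 0.8 kcal/mol, which counts as about the same. For the third, in electronic energy in the gas phase, the change from B3LYP-D3(BJ)/def2-SVP to ωB97M-V/def2-TZVP//B3LYP-D3(BJ)/def2-SVP raises the barrier, counted from the separated molecules, by 3.2 kcal/mol.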